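Look at the groups around the reacting atoms in `[C:9](=O)([O-:6])[C@]1(N2C(=O)[C@H](CO2)NC(COc2ccccc2)=O)CCC(O1)=O.[CH3:5][Br:7]>>O=[C:9]([O:6][CH3:5])[C@]1(N2OC[C@@H](C2=O)NC(COc2ccccc2)=O)CCC(O1)=O.[Br-:7]`. In the substrate, O6 is the oxygen that carries the negative charge of the carboxylate on C9. C9 is bonded to a ring carbon, and that carbon also bears an oxygen of its own ring and the nitrogen of a second ring. In the bromomethane, C5 is a methyl carbon with Br7 on it. Compare the two sides: O6-C5 forms and C5-Br7 breaks. The step is a displacement of halide from an alkyl halide by a carboxylate. How high is this step, then? Which kind of energy do you quote, and from which zero?

The measure is gas-phase electronic energy, from the isolated molecules, if nothing else is said. A neural network potential named OrbMol v2 provided the geometries and energies. Begin with electronic energy: this step has a barrier that comes to 5.8 kcal/mol in electronic energy above the separated molecules. The path was traced from a single starting conformer.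

Now change the kind of energy. What does free energy do to that figure? In free energy (298 K and 1 atm, Grimme's treatment of low modes), the barrier counted from the separated molecules stands 12.4 kcal/mol above its value in electronic energy. The step now has a barrier that comes to 18.2 kcal/mol in free energy above the isolated molecules. The treatment of low modes after Grimme gives each vibration an entropy between that of a harmonic oscillator and that of a free rotor, closer to the rotor the softer the vibration, while zero-point energy and enthalpy stay harmonic.

And the zero? The two partners also offer a second zero beside the isolated molecules. Go back to electronic energy and take that second zero: this step has a barrier that comes to 16.0 kcal/mol in electronic energy above the complex of both partners. The electronic barrier is 10.2 kcal/mol higher from the complex of both partners than from the separate molecules. In free energy this step has a barrier that comes to 17.5 kcal/mol in free energy above the two partners' complex. The potential was fitted to ωB97M-V/def2-TZVPD.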